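The structure `[CH2:2]=[CH:3][C:6]([N:1]1[CH2:4]C[C@@H]([CH2:7]1)n1c2c(c(-c3sc4c(OC)cc(cc4c3)C)c1)c(ncn2)N)=[O:5]` opens at a benzothiophene whose benzene ring carries a methoxy group and a methyl group. The thiophene ring of that unit joins, through its carbon beside sulfur, a pyrrolopyrimidine that bears an amino group on its pyrimidine ring. The pyrrole nitrogen of this bicycle is bonded to a stereogenic carbon of a pyrrolidine ring. That ring closes through C7, N1, C4 and an unlabelled methylene, and the walk ends at N1, which holds the acryloyl group. In this group C6 carries O5 and the vinyl unit C3-C2. No bond forms or breaks: this is a rotation about the carbon-nitrogen bond of a tertiary amide. The turning bond is C6-N1, with O5 and C3 on its carbon end and the ring carbons C4 and C7 on its nitrogen end. C7 lies beside the carbon that carries the aromatic system, whereas C4 lies beside the unlabelled methylene. A neural network potential named OrbMol v2 gave coordinates and energies. The drawing leaves several questions open. Which ring carbon faces O5 at each end of the motion? What path do the torsions take, and where do the groups on N1 stand at the top? Does C6-N1 keep its length along the way? Does N1 keep its shape? Does the vinyl group stay still while the amide turns? What does the passage cost in energy, and do the two ends differ? At the outset C7 stands on the side of O5, and at the finish C4 does. The torsion angle O5-C6-N1-C4 runs from about 160° through 60° at the top to about -5°. The torsion O5-C6-N1-C7 reads -64° at the top, against about 5° at the outset and about -165° at the finish. At the top both groups on N1 lean toward O5, one on each face of the carbonyl plane. C6-N1 is 1.36 Å at the outset, 1.43 Å at the top and 1.36 Å at the finish. The total of the bond angles around N1 is 355° at the outset, about 335° at the top and 357° at the finish. Just one of the two ways over the top was computed. A turn about C3-C6 comes with the motion. At the outset the tilt about C3-C6, counted from flat, is about 50°, at the top about 0°, at the finish about 40°. At the top C6-C3 stands at 1.48 Å; it is 1.49 Å at the outset and 1.49 Å at the finish. The scale is gas-phase electronic energy, from the first minimum, unless said otherwise. The motion carries a 13.0 kcal/mol barrier in electronic energy and a barrier of 13.2 kcal/mol in free energy (298 K, one atmosphere, Grimme's treatment of low modes). The barrier comes from one starting conformer. The end minus the start comes to 0.2 kcal/mol in electronic energy, and the two count as level. The free energy of the step at 298 K comes to -0.4 kcal/mol. OrbMol v2 aims to copy ωB97M-V with def2-TZVPD.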